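A: The first thought on seeing `C[C@@H]1O[C@@H](OC(C)(C)[C@@H]2CC[C@@]3(C)CCC[C@@](C)(O)[C@@H]3C2)[C@H](O)[C@H](O)[C@H]1[OH:6].Cn1cc[n+:9]([C:5](C)=O)c1.CC(=O)[O-:8]>>C[C@@H]1O[C@@H](OC(C)(C)[C@@H]2CC[C@@]3(C)CCC[C@@](C)(O)[C@@H]3C2)[C@H](O)[C@H](O)[C@H]1[O:6][C:5](C)=O.CC(=O)[OH:8].Cn1cc[n:9]c1` was that the acetyl carbon C5 should be very electrophilic.

B: Name the step for me.

A: The drawing shows an acyl transfer from an acyl imidazolium ion to an alcohol, with a carboxylate taking the proton.

B: And what did the forecaster have in hand?

A: The forecaster saw the structures, the changing bonds, the method and what was asked, but no number.

B: What made C5 so attractive to it?

A: The forecaster reasoned that the leaving group would be a neutral imidazole and that the ring nitrogen would carry positive charge. It expected O6 to be only modestly hindered.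

B: Then what should cost energy?

A: The forecaster pictured an ion pair with the acetate strongly bound to the positive ring. That binding would have to be partly given up, since the acetate should turn its charge toward H6. The forecaster argued that negative charge would move from the acetate onto O6 and then into the carbonyl oxygen of a forming tetrahedral centre. The forecaster judged that this charge shift would set the barrier.

B: And the geometry?

A: The forecaster reasoned that an alcohol would be a much weaker acid than acetic acid. Deprotonation should therefore run ahead and supply the nucleophilicity. The proton should be largely passed to the acetate while the carbon-oxygen bond forms. The forecaster expected H6-O8 to be only slightly longer than a normal acid hydroxyl bond.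

B: And the attack itself?

A: An excellent leaving group and a strongly electrophilic carbon should favour a somewhat early attack, and the forecaster expected O6-C5 to remain well longer than a finished single bond.

B: Now the numbers. What do they rest on?

A: One convention: the zero is the minimum on the reactant side, in gas-phase electronic energy; at the start of the path the molecules lie together as a single complex. Both energies and geometries were computed with a neural network potential, OrbMol v2. The potential approximates ωB97M-V with def2-TZVPD. A small network trained on related steps at the potential's target DFT level corrected each electronic energy.

B: How high is the climb?

A: The calculation arrives at a 16.7 kcal/mol barrier. The blind guess of 13.0 kcal/mol for the barrier ended up 3.7 kcal/mol too low. Just one starting conformer and arrangement of the partners was followed.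

B: And the balance between the two sides?

A: Next comes an energy of reaction of -20.8 kcal/mol between the two end minima, the products staying together as one complex.

B: Now the forming bond at O6.

A: The saddle point shows O6-C5 measuring 1.89 Å in the transition state. The guess of 1.72 Å for O6-C5 turned out 0.17 Å too short. The optimised product has O6-C5 measuring 1.35 Å at the product end of the path.

B: And the nitrogen that leaves?

A: The reactant has a C5-N9 separation of 1.44 Å at the path's start, and the saddle point has a C5-N9 distance of 1.51 Å at the saddle.

B: How do the bonds at C5 read in bond orders?

A: GFN2-xTB provided the Wiberg bond orders. The transition state carries an O6-C5 bond order of 0.39 at the saddle and a C5-N9 bond order of 0.83.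

B: And the proton between O6 and O8?

A: The saddle point carries an O6-H6 bond order of 0.34 and an H6-O8 bond order of 0.49. In distances, the reactant has O6-H6 at 0.99 Å in the path's first minimum, and the saddle point has O6-H6 at 1.27 Å in the transition structure. The product has an H6-O8 length of 1.02 Å at the path's end. On the acetate side the saddle point shows H6-O8 measuring 1.16 Å at the transition state. The guess of 1.12 Å for H6-O8 came out 0.04 Å too short. Zero-point energy is left out of the electronic energies, and a hydrogen moves in this step. The drawing leaves out a hydrogen bond from a hydroxyl hydrogen that stays on its atom to an oxygen (two bonds from O8), present at all three points. A hydrogen bond that is not drawn joins the former H6 to N9 at the end. The path ends with the imidazole off the carbon, and a shallow adduct in between cannot be ruled out at the reference level.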